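`n1cc[c:2]([Cl:4])c(-c2ccc([C@@H]3OC4(OC3)C=CC(C=C4)=O)cc2)c1.C[S-:5]`

Take two bonds, C2-S5 and C2-Cl4, in the reaction as drawn: `n1cc[c:2]([Cl:4])c(-c2ccc([C@@H]3OC4(OC3)C=CC(C=C4)=O)cc2)c1.C[S-:5]>>O1C[C@H](c2ccc(-c3cncc[c:2]3[S:5]C)cc2)OC21C=CC(=O)C=C2.[Cl-:4]`. C2-S5 forms and C2-Cl4 breaks. The step is an attack by an anionic nucleophile on a halogen-bearing aromatic carbon. C2 is the one carbon involved in both changes: it bears Cl4 in the substrate and S5 in the product.

What sits around the reacting atoms? On the one side you have the methanethiolate: S5 carries the negative charge and one methyl group, and nothing else. On the other side, C2 is a ring carbon of the substrate. What is that ring? It has six atoms, five carbons and one nitrogen. C2 sits para to that nitrogen. One ring neighbour of C2 bears hydrogen, and the other bears a benzene ring. And beyond the benzene ring? You find a five-membered ring with two oxygens, which shares one carbon with a six-membered dienone ring. No bond of that part changes in this step. On the product side you find a neutral molecule with S5 on C2, and chloride as the anion.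

So what do you ask of the transition state? How long are the two bonds there? The saddle point shows lengths of 2.33 Å for C2-S5 and 1.81 Å for C2-Cl4 at the saddle point. Set those beside a C2-Cl4 length of 1.74 Å at the reactant end and a C2-S5 distance of 1.77 Å at the path's product end.

Lengths are one measure, and the second needs a definition: Wiberg bond orders and charges stem from GFN2-xTB. How far has each bond changed at the saddle point? The saddle point carries a bond order of 0.39 for C2-S5 at the transition state and a bond order of 0.89 for C2-Cl4. Which partner gives electrons? Here the methanethiolate has given up charge at the saddle point, and the substrate has taken up charge at the saddle point.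

Now to the energies, where you need the convention: gas-phase free energy (1 atm, 298 K, low modes treated after Grimme) is meant, counted from the complex of the two partners, unless noted. Both geometries and energies stem from OrbMol v2 (a neural network potential). How high is the step? The computed step has a barrier that comes to 11.7 kcal/mol. And where does it finish? For that, the calculation finds a -31.9 kcal/mol reaction energy from start to end of the path, with the products together as one complex. The path was followed from a single starting conformer. The potential was built to copy ωB97M-V/def2-TZVPD. A fit to DFT on steps of this kind lowered the energy of the saddle point by three tenths of a kcal/mol.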